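A: Take the first structure as drawn, `CC1=C(C)C(C)(C)O1`, with labels `C[C:3]1=[C:9]([CH3:2])[O:7][C:8]1(C)C`. It is a four-membered ring that holds one oxygen and one double bond. Read round the ring: C3 is double-bonded to C9, C9 is bonded to O7, O7 to C8, and C8 to C3. C9 carries the methyl carbon C2, C3 carries one methyl group, and C8 carries two. The opening step touches the ring oxygen's bond to the carbon with the two methyl groups: in step 1 C8-O7 breaks.

B: What molecule stands on the other side, with the ring open?

A: `CC(=O)C(C)=C(C)C`, or with labels `C[C:3]([C:9](=[O:7])[CH3:2])=[C:8](C)C`. It is one molecule, an open chain. In the drawing C9-O7 rises to a double bond, C9-C3 drops to a single bond, and C3-C8 rises to a double bond. The ring oxygen of the reactant is a carbonyl oxygen in the product. C2 sits on the carbonyl carbon C9 as the methyl of an acetyl group, and C8 is an alkene carbon with its two methyl groups.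

B: Do any methyl groups change place in this step?

A: None. The methyl groups on C3, C8 and C9 read alike on both sides, and neither drawing shows a formal charge.

B: How high is the saddle point between these two pictures?

A: The conventions come before the number. All energies here are electronic energies, without zero-point or thermal corrections, at B3LYP-D3/TZVP in the gas phase; a barrier counts from the molecule before its step, optimised on its own. The RGD1 data set reports no path followed from any of these saddle points at a DFT level: it tied each to its reaction by a trained classifier; the energies, at B3LYP-D3/TZVP, are the set's; the bond orders and charges, at B3LYP-D3(BJ)/def2-SVP on its geometries, are ours. The data set lists step 1 in the opposite direction: there the side told here as the reactant is listed as the product, and the barrier told here is counted from the data set's own energies of the saddle point and of that side. With that said, the calculation finds a barrier of 25.3 kcal/mol for step 1, and the ring opening comes with a reaction energy of -18.9 kcal/mol for step 1.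

B: How much of C8-O7 is left at that saddle point?

A: A word on the measures: charges are IAO charges and bond orders are Wiberg bond orders in the IAO basis, at B3LYP-D3(BJ)/def2-SVP on the data set's geometries. The reacting atoms form a ring of four atoms at the saddle point, which shows a C8-O7 distance of 2.08 Å at the saddle point of step 1 and C8-O7 with a bond order of 0.43.

B: And the three bonds that change only their order?

A: That picture has C9-O7 with a bond order of 1.35, C9-C3 with a bond order of 1.46 and C3-C8 with a bond order of 1.19.

B: What is a label worth once it is carried into the second step?

A: That needs saying in full. The labels are carried from one step into the next, so that an atom has one label throughout. Where a molecule has several like atoms, which of them gets the label is our convention, no finding. Now read the open-chain ketone `C[C:3]([C:9](=[O:7])[CH3:2])=[C:8](C)C` as a reactant. C2 is bonded to C9, and C3 stands between C9 and C8. The alkene carbon C8 has three carbon neighbours in this drawing. In step 2 C2-C8 forms and C2-C9 breaks.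

B: A methyl group changes its carbon, then. What molecule is that?

A: `CC(=C=O)C(C)(C)C`, with labels `C[C:3](=[C:9]=[O:7])[C:8](C)(C)[CH3:2]`. It is one molecule. C8 now bears three methyl groups, C2 among them, which makes a tert-butyl group on C3. In the drawing C9-C3 rises to a double bond and C3-C8 drops to a single bond. C9 keeps its double bond to O7 and has C3 as its only carbon neighbour: it is a ketene carbon, doubly bonded on both sides. C3 keeps its own methyl group.

B: How high is this one?

A: For it the calculation gives a barrier of 78.3 kcal/mol for step 2. The step comes with a reaction energy of 5.0 kcal/mol for step 2, and the way back has a reverse barrier of 73.3 kcal/mol for step 2.

B: Where does the methyl carbon stand at the saddle point?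

A: At this saddle point the reacting atoms form a ring of four atoms. The computed geometry has C2-C8 at 2.24 Å and C2-C9 at 2.00 Å at the saddle point of step 2. In bond orders that is C2-C8 with a bond order of 0.37 and C2-C9 with a bond order of 0.47. The two bonds of the carbon frame come as C9-C3 with a bond order of 1.45 and C3-C8 with a bond order of 1.20.

B: And from the first drawing to the last, what do the labels say?

A: They give a short list. From the first structure to the last, by the labels: C2-C8 is there at the end and was not at the start; C8-O7 and C2-C9 were there at the start and are not at the end.

B: With all three structures laid out, what does the energy profile look like as a whole?

A: A caution stands in front. The numbers do not say that a molecule would take this road: the data set holds each step as an entry of its own, and the joining is ours: one entry's product is the next entry's reactant, and its energies in the two entries agree within 0.05 kcal/mol. Joined up, the two entries have the saddle point of step 1 lying 25.3 kcal/mol above the starting molecule and the product of step 1 lying 18.9 kcal/mol below the starting molecule.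

B: That ketone has a saddle point on either side of it.

A: For those two: from the product of step 1 it is 44.2 kcal/mol back over step 1's saddle point and 78.3 kcal/mol on over step 2's: the way back is the lower one.

B: Then the second saddle point on the common scale.

A: Here is the bookkeeping: the product of step 1 lies 18.9 kcal/mol below the starting molecule; step 2's barrier is 78.3 kcal/mol; so its saddle point lies 59.4 kcal/mol above the starting molecule.

B: And the top of the profile.

A: The highest point of this chain is the saddle point of step 2, 59.4 kcal/mol above the starting molecule.

B: Now the two steps set against each other.

A: Step 2 has the largest barrier, 78.3 kcal/mol, which is also the largest rise to any later saddle point: judged by electronic energy, it is the slowest step of this chain.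

B: That leaves the ketene against the ring we began with.

A: For the ketene, this chain ends 13.9 kcal/mol below the starting molecule.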